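Notes to self, starting from the reaction as drawn: `C[SiH2:6][CH2:5]/[CH:2]=[CH:4]/c1ccccc1Cl>>C[SiH2:6][C@@H:4](c1ccccc1Cl)[CH:2]=[CH2:5]`. First, what sits on and next to the reacting atoms. Si6 carries a methyl group and two hydrogens, and those three stay on it from one side of the arrow to the other. In the reactant C5 is a methylene carbon: two hydrogens, plus Si6 and C2. C2 is the middle carbon of a three-carbon chain and bears one hydrogen. C4 is the other end of that chain and bears one hydrogen and an aryl group, a phenyl ring with a chlorine on the ring carbon right next to the one attached to C4. The double bond of the reactant is drawn trans, with the aryl group at one end and the silicon-bearing methylene group at the other.

As drawn, from left to right, this step is a 1,3-silyl shift of an allylsilane.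

Now the bonds, atom by atom. Si6-C4 forms. Si6-C5 breaks. Silicon thus ends up on the other end of the three-carbon chain, with its methyl group and both hydrogens still attached. The chain stays intact, with C5, C2 and C4 joined in that order, and the double bond changes place: C5-C2 rises to a double bond, and C2-C4 drops to a single bond. No hydrogen changes its atom. C5 keeps two hydrogens and becomes the terminal methylene carbon of a vinyl group, while C2 and C4 keep one hydrogen each. The aryl ring and its chlorine are untouched, so reactant and product are isomers.

What does the product look like at the reacting atoms? C4 now bears four different groups: a hydrogen, the methylsilyl group, the aryl group and the vinyl group. That makes it a stereocentre, drawn as one configuration, and the reactant has no such centre. The aryl group has gone from a double-bonded carbon to a saturated one. Silicon sits on a saturated carbon next to a double bond on both sides of the arrow, so the product is again an allylsilane. What differs is the company on the carbon holding silicon: two hydrogens on C5 in the reactant, one hydrogen and the aryl group on C4 in the product.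

How far a bond has come means the share that it has made of its change in Wiberg bond order between the path's two ends; energies are electronic, at B3LYP-D3(BJ)/def2-SVP, in the gas phase, counted from the minimum at the reactant end of the path. 47.6 kcal/mol up to the saddle point, +5.4 kcal/mol from end to end of the path. The saddle point has Si6-C4 at 2.36 Å (bond order 0.21) and Si6-C5 at 2.46 Å (bond order 0.20). 51%: so far, on the mean, the two forming and breaking bonds have come at the saddle point; over 181 steps of the class, computed alike, the median is 51%, and the middle eight tenths run from 49% to 53%: this step lies inside that span. Of these steps the half with a reaction energy of +4.2 kcal/mol or under has its saddle points at a median of 51%, the other half at 53%: in this class the bonds have come less far at the saddle points of the less uphill steps; this step is of the more uphill half. Beside two other classes computed alike, from the most downhill on, each with its median reaction energy and the median of how far the bonds have come at its saddle points: a 1,5-electrocyclisation of a C-vinyl azomethine ylide, 104 steps: -41.0 kcal/mol, 31%; a haloboration of an alkyne, boron and the halogen adding to one side over four centres, 35 steps: -12.2 kcal/mol, 41%; this step's class, 181 steps: +4.2 kcal/mol, 51%. In 0 of every 100 steps of this step's class the bond that stands in Si6-C4's place is further along at the saddle point than the one in Si6-C5's, in 98 the other way round; in 2 the two are level or no call can be made; in this step Si6-C5 is the further along. Within 2 points of the median of this step's class: there lie eight of ten or more of its steps, and so much a next step of the class has to allow for; less far the less uphill that next step is.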